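Which bonds change in this step of a nitrile imine, and what can be said of its barrier?

Good question. Begin with the groups on and next to the reacting atoms in the reaction as drawn, `C[C:7]([CH3:2])=[C:3](C)[N-:5][N+:9]#[C:8]c1cccc(Cl)c1>>C[C:7](=[CH2:2])/[C:3](C)=[N:5]\[N:9]=[CH:8]\c1cccc(Cl)c1`. C8 bears a chlorophenyl ring, with the chlorine meta to C8, and is triply bonded to N9. C2 is a methyl carbon on C7, and H2 is one of its three hydrogens. C7 holds a second methyl group and a double bond to C3. C3 holds a methyl group of its own and a single bond to N5. The formal charges stand on neighbouring atoms, minus on N5 and plus on N9.

As drawn, from left to right, this step is a [1,6] shift of hydrogen from a methyl group, cis to the dipole on the far carbon of the vinyl group, to the nitrile carbon of an N-vinyl nitrile imine, giving an azine.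

This shift is one of two rival steps of this nitrile imine, and this calculation does not show it to beat the other, ring closure to a 4H-pyrazole.

Now walk along the labelled chain. H2 passes from C2 to C8: H2-C2 breaks and H2-C8 forms. C2-C7 rises to a double bond, and C2 becomes a methylene end. C7-C3 drops to a single bond. C3-N5 rises to a double bond. N9-C8 drops to a double bond, and C8 now carries a hydrogen. The azine, `[CH2:2]=[C:7](C)/[C:3](C)=[N:5]\[N:9]=[CH:8]\c1cccc(Cl)c1`, has no formal charge on any atom, and along its chain from C2 to C8 the double bonds alternate with single bonds.

Nothing was optimised in a solvent model: the gas-phase geometries are kept, and the energy in such a model is computed on them as they are; the level is B3LYP-D3(BJ)/def2-SVP throughout, and the kind of energy is electronic; every barrier is taken from the reactant at its lowest located minimum. This step's barrier is 22.9 kcal/mol in the gas phase and 22.4 kcal/mol in a conductor-like polarizable continuum model of acetonitrile: the change of medium shifts the barrier by -0.5 kcal/mol. Across the 99 steps counted in this class, the shift of the barrier has -0.7 kcal/mol as its median and -1.1 kcal/mol to -0.3 kcal/mol as the span of eight in ten; this step is one of the counted; it lies within that span. When a further step of the class is taken up, take 0.7 kcal/mol off its barrier in the gas phase to estimate the one in the conductor-like model of acetonitrile, in most cases within 0.4 kcal/mol, the farthest that the span runs from its median; what the margin covers is the shift's spread among the counted steps, not a model's error; at 0.4 kcal/mol the margin is over half of the median's 0.7 kcal/mol: the rule says which way the barrier shifts rather than how far. Worked through for this step, 22.9 kcal/mol less 0.7 kcal/mol equals 22.2 kcal/mol, and the calculation in the conductor-like model of acetonitrile has 22.4 kcal/mol, and that leaves 0.2 kcal/mol, inside the margin; the barrier in the gas phase, left as it is, lies 0.5 kcal/mol from the value computed in the conductor-like model of acetonitrile.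

How often such an estimate holds was counted on some computed cases of the class; for further cases it may hold less often.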